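The imine carbon of this molecule bears an aldehyde group on one side and, on the other, a carbon that carries a carboxylic acid group: `[H]/N=C(\[CH:4]=[O:6])[CH:2](C)[C:5](=O)[OH:1]>>[H]/N=C1\[CH:4]([OH:6])[CH:2]1C.O=[C:5]=[O:1]`. This step is classed by the bonds that change in it: a carbon-carbon bond forms, a hydrogen-oxygen bond forms, a carbon-carbon bond breaks, a hydrogen-oxygen bond breaks, a carbon-oxygen single bond becomes a double bond and a carbon-oxygen double bond becomes a single bond; the other members are steps that start from one molecule, taken from two public data sets and computed anew, that share this pattern. In the steps of one class the same bonds change and the same ones share an atom; the members have at most 10 non-hydrogen atoms.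

What stands on each reacting atom in the reactant? C2 bears a hydrogen, a methyl group, the imine carbon and C5. C5 is the carbon of the acid group, with a double bond to one oxygen and a single bond to O1, and O1 bears H1. C4 is the aldehyde carbon: it bears a hydrogen and the imine carbon, and it has a double bond to O6.

Which bonds are given up at the acid group? C2-C5 breaks, and O1-H1 breaks. C5-O1 rises to a double bond, and C5 with its two oxygens makes up carbon dioxide, the second product.

What happens at the aldehyde group? C2-C4 forms. C4-O6 drops to a single bond, and O6-H1 forms.

Which atoms take part at the saddle point? There the reacting atoms form a ring of six atoms: C2, C5, O1, H1, O6 and C4.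

What is new in the other product? It holds a ring of three carbon atoms, made up of C2, C4 and the imine carbon. C4 now bears a hydroxyl group and a hydrogen.

In this class one molecule passes through the saddle point; level, geometries and harmonic frequencies: B3LYP-D3(BJ)/def2-SVP; an ideal gas, 298.15 K, 1 atm; barriers count from the minimum at the reactant end of the path. A Gibbs free energy of activation adds to the electronic barrier the changes in zero-point energy, thermal enthalpy and, times minus the temperature, entropy. This step's barrier goes from 60.1 kcal/mol in electronic energy to 56.3 kcal/mol in free energy: by -3.8 kcal/mol. Counted over 162 of the class's steps, the correction has a median of -2.6 kcal/mol; the middle four fifths reach from -4.0 kcal/mol to -1.5 kcal/mol; the step told here lies inside that range. To estimate a further step of this class, take 2.6 kcal/mol off its electronic barrier and expect to be within 1.4 kcal/mol, as for at least four in five counted steps. 60.1 kcal/mol less 2.6 kcal/mol leaves 57.5 kcal/mol; computed: 56.3 kcal/mol; the gap, 1.2 kcal/mol, lies inside the margin.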